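`Cl[C:1]1=[CH:9][C@H:6](c2ccccc2)[N:7]=[N:4][CH2:3]1`

What does swapping the chloro group on C1 for a formyl group do to the barrier for losing dinitrogen from this ring?

Let us begin with what the drawings show. The chloro member is `Cl[C:1]1=[CH:9][C@H:6](c2ccccc2)[N:7]=[N:4][CH2:3]1` and the formyl member is `O=C[C:1]1=[CH:9][C@H:6](c2ccccc2)[N:7]=[N:4][CH2:3]1`. Both are six-membered rings built from C1, C9, C6, N7, N4 and C3, with a phenyl group on C6 and a double bond between C1 and C9. The varied group sits on C1, and C1 is joined to C3 and C9. Two bonds break in this step, C3-N4 and C6-N7, and N4 and N7 leave as dinitrogen. C1-C3 rises to a double bond, C6-C9 rises to a double bond, N4-N7 rises to a triple bond, and C9-C1 drops to a single bond. So the varied group stands on a carbon of the new diene, next to C3, an atom that gives up its bond to N4.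

Now, what might one expect from these structures alone? The forecaster reasoned that a formyl group would conjugate with the pi system it sits on. It reasoned that this stabilising interaction would grow as the pi system extended, and that it would lower the transition state more than the reactant. The forecaster thought a chloro group would gain no such extra stabilisation from the new diene. The forecaster expected the formyl member to have the lower barrier. The forecaster reasoned that the strong drive to form dinitrogen would mute substituent effects at C1. The forecaster guessed a figure for the gap as well.

Energies are given in electronic energy at ωB97M-V/def2-TZVP//B3LYP-D3(BJ)/def2-SVP in the gas phase, unless something else is named, and a barrier is counted from the reactant at its lowest located minimum. The blind forecast that the formyl member would have the lower barrier holds: the barrier in electronic energy above the reactant at its lowest located minimum at ωB97M-V/def2-TZVP//B3LYP-D3(BJ)/def2-SVP in the gas phase for the formyl member, 12.2 kcal/mol, is lower than that for the chloro member, 13.7 kcal/mol. Turning to the size of that gap, the blind forecast of 1.5 kcal/mol for the gap by which the formyl member would lie below the other, both barriers taken in electronic energy above the reactant at its lowest located minimum at ωB97M-V/def2-TZVP//B3LYP-D3(BJ)/def2-SVP in the gas phase, came out exactly right, which counts as a hit. Read from one member to the other, the barrier in electronic energy above the reactant at its lowest located minimum at ωB97M-V/def2-TZVP//B3LYP-D3(BJ)/def2-SVP in the gas phase of the chloro member lies 1.5 kcal/mol above that of the formyl member. For comparison, the barrier in electronic energy above the reactant at its lowest located minimum at B3LYP-D3(BJ)/def2-SVP in the gas phase for the chloro member, 9.5 kcal/mol, is higher than that for the formyl member, 7.0 kcal/mol.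

Now let us look inside the two transition states. Charges are IAO charges and bond orders are Wiberg bond orders in the IAO basis, at B3LYP-D3(BJ)/def2-SVP. The transition state is early in both members. The varied group stands next to C3. The bond to look at next is C3-N4. C3-N4 at the transition state of the chloro member, 1.72 Å, is longer than that bond at the transition state of the formyl member, 1.64 Å. Now take the other breaking bond, C6-N7. C6-N7 at the transition state of the formyl member, 1.99 Å, is longer than that bond at the transition state of the chloro member, 1.95 Å. Each member can also be read on its own. C6-N7 at the transition state of the formyl member, 1.99 Å, is longer than C3-N4, 1.64 Å. C3-N4 at the transition state of the chloro member, 1.72 Å, is shorter than C6-N7, 1.95 Å.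

What about the charges on the reacting atoms? The calculation has -0.19 e on C3 at the transition state of the formyl member, against -0.21 e on C3 at the transition state of the chloro member. The two members are about the same in the charge on C6, the charge on N4 and the charge on N7, all at the transition state.

Where does the step end? The reaction energy in electronic energy between the separate, relaxed molecules of the two sides at ωB97M-V/def2-TZVP//B3LYP-D3(BJ)/def2-SVP in the gas phase for the formyl member, -35.9 kcal/mol, and that for the chloro member, -36.2 kcal/mol, are about the same.

Does the C3-N4 distance at the transition state go along with the barrier in this pair?

In this pair the lower barrier in electronic energy above the reactant at its lowest located minimum at ωB97M-V/def2-TZVP//B3LYP-D3(BJ)/def2-SVP in the gas phase goes with the shorter C3-N4 distance at the transition state.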